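`C=C/[CH:2]=[N+:3](/C)[O-:5].CC(C)[C:4]#[C:6]C`

The nitrone `C=C/[CH:2]=[N+:3](/C)[O-:5]` is the same in all five members: C2 carries a hydrogen and a vinyl group, N3 carries a methyl group, and O5 is the oxygen on that nitrogen. On the alkyne side, C6 carries a methyl group throughout, and C4 carries the group that varies, here the isopropyl group of `CC(C)[C:4]#[C:6]C`. The whole step, for the isopropyl member, is drawn as `C=C/[CH:2]=[N+:3](/C)[O-:5].CC(C)[C:4]#[C:6]C>>C=C[C@H:2]1[N:3](C)[O:5][C:6](C)=[C:4]1C(C)C`.

Which bonds change? Two bonds form, C2-C4 and O5-C6, and the reacting atoms make a ring of five atoms at the transition state. The new ring holds C2, N3, O5, C6 and C4. As drawn, C2-N3 drops to a single bond, and the triple bond C4-C6 becomes a double bond in the ring.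

Where do the members differ? The varied group sits directly on C4, one end of the new C2-C4 bond. Two members put a pyridine ring there: the 2-pyridyl member `C[C:6]#[C:4]c1ccccn1`, with the ring nitrogen next to the carbon bonded to C4, and the 3-pyridyl member `C[C:6]#[C:4]c1cccnc1`, with one ring carbon between them. Three members put a saturated carbon there: the isopropyl member, branched at that carbon; the propyl member `C[C:6]#[C:4]CCC`, an unbranched chain; and the (methoxycarbonyl)methyl member `C[C:6]#[C:4]CC(=O)OC`, whose methylene links C4 to an ester group.

What would one expect from these drawings alone? The forecaster reasoned that a nitrone would react best with an electron-poor, conjugated partner. The forecaster expected that the pyridine rings would lower the alkyne's empty orbital and spread the charge gathering on the way to the new bond. The 2-pyridyl ring should give the lowest barrier, and the 3-pyridyl ring should come a little above it. Among the saturated groups, the forecaster thought that size would weigh heavier than electronic effects. The ester close by should place the (methoxycarbonyl)methyl member just below the propyl member. Branching and the strongest donation should give the isopropyl member the highest barrier of all.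

How high are the barriers? From here on, unless the sentence names something else, read every energy as electronic energy at ωB97M-V/def2-TZVP on geometries from B3LYP-D3(BJ)/def2-SVP in the gas phase and every barrier as measured from the separated molecules. Now the order of the five. The blind forecast that the barriers would rise in the order the 2-pyridyl member, the 3-pyridyl member, the (methoxycarbonyl)methyl member, the propyl member and the isopropyl member does not hold: in rising order of the barrier in electronic energy above the separated molecules at ωB97M-V/def2-TZVP//B3LYP-D3(BJ)/def2-SVP in the gas phase: the 2-pyridyl member, 11.1 kcal/mol, and the (methoxycarbonyl)methyl member, 11.9 kcal/mol, about the same; the 3-pyridyl member, 13.4 kcal/mol; the isopropyl member, 15.1 kcal/mol, and the propyl member, 15.5 kcal/mol, about the same. Across the series the calculation finds a range of 4.4 kcal/mol between the lowest and the highest value of the barrier in electronic energy above the separated molecules at ωB97M-V/def2-TZVP//B3LYP-D3(BJ)/def2-SVP in the gas phase in the series.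

What else changes from member to member? Start with the energy of the overall reaction. In rising order of the reaction energy in electronic energy between the separate, relaxed molecules of the two sides at ωB97M-V/def2-TZVP//B3LYP-D3(BJ)/def2-SVP in the gas phase: the 2-pyridyl member, -49.2 kcal/mol, and the (methoxycarbonyl)methyl member, -48.9 kcal/mol, about the same; the 3-pyridyl member, -45.7 kcal/mol, and the propyl member, -45.2 kcal/mol, about the same; the isopropyl member, -44.0 kcal/mol. Does the reaction energy go along with the barrier here? Among the five members, in every pair that differs in both, the lower barrier in electronic energy above the separated molecules at ωB97M-V/def2-TZVP//B3LYP-D3(BJ)/def2-SVP in the gas phase goes with the lower reaction energy between the separate, relaxed molecules of the two sides; in one further pair the barrier differs though the reaction energy does not.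

Next comes the geometry of the saddle point. For the part ahead, by bond order is meant the Wiberg bond order in the IAO basis, at B3LYP-D3(BJ)/def2-SVP. How far has the reaction come at that point? The transition state is early in all five members. Taking one member from each group, on average the two forming bonds stand at 33% of their change in bond order at the transition state of the isopropyl member; on average the two forming bonds stand at 34% of their change in bond order at the transition state of the 2-pyridyl member.

Now the two forming bonds, one distance at a time, beginning with C2-C4. In rising order of the length of C2-C4 at the transition state: the (methoxycarbonyl)methyl member, 2.20 Å, and the isopropyl member, 2.21 Å, and the propyl member, 2.21 Å, about the same; the 2-pyridyl member, 2.26 Å; the 3-pyridyl member, 2.30 Å. The partner distance is O5-C6. In rising order of the length of O5-C6 at the transition state: the 3-pyridyl member, 1.92 Å, and the 2-pyridyl member, 1.94 Å, about the same; the (methoxycarbonyl)methyl member, 2.03 Å, and the isopropyl member, 2.05 Å, and the propyl member, 2.05 Å, about the same. Does the O5-C6 distance go along with the barrier? Among the five members, in four of the five pairs that differ in both, the lower barrier in electronic energy above the separated molecules at ωB97M-V/def2-TZVP//B3LYP-D3(BJ)/def2-SVP in the gas phase goes with the shorter O5-C6 distance at the transition state, in the other one with the longer; in three further pairs the barrier differs though that distance does not. One quantity remains, how evenly the two new bonds change. In rising order of the synchronicity at the transition state: the 3-pyridyl member, 0.84, and the 2-pyridyl member, 0.87, about the same; the propyl member, 0.98, and the isopropyl member, 0.99, and the (methoxycarbonyl)methyl member, 1.00, about the same.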